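How does this sulfine join this alkyne to give one ring, and how high is the barrier on the way?

Good question, and the place to begin is the drawing itself: `C/[C:8](C(=O)C(F)(F)F)=[S+:7]\[O-:6].FC[C:9]#[CH:4]>>C[C@@:8]1(C(=O)C(F)(F)F)[S:7][O:6][C:9](CF)=[CH:4]1`. Take the sulfine on the left. C8 carries a methyl group and a carbonyl group whose other side bears a trifluoromethyl group, and C8 is drawn double to S7. S7 holds a formal positive charge and is joined to O6, which holds a formal negative charge. That gives a chain of three atoms, C8, S7 and O6, with C8 and O6 as its two ends. Now the alkyne on the right. Its triple bond joins C4, which carries one hydrogen, to C9, which carries the fluoromethyl group.

The product tells us how the two molecules meet. Two bonds form: C8-C4 and O6-C9. C8 ends up bonded to the carbon with the hydrogen, and O6 to the carbon with the fluoromethyl group. C8-S7 drops to a single bond, and C4-C9 is drawn as a double bond in the product. The ring of the product, as drawn, holds five atoms: three carbons, one sulfur and one oxygen. C8 now carries four different neighbours: the methyl group, the carbonyl group, S7 and C4. The carbonyl group and the fluoromethyl group come through the step drawn unchanged.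

As drawn, from left to right, this step is a 1,3-dipolar cycloaddition of a sulfine (a thiocarbonyl oxide) to an alkyne. This sulfine has two forms, and this step starts from the one with the larger group on carbon across from the oxygen; its barrier and reaction energy count from that form alone.

Two things to keep in mind as we walk the path. Unless something else is named, barriers are counted from the complex of the two partners and given in electronic energy, in the gas phase, at B3LYP-D3(BJ)/def2-SVP. The bond orders are of Wiberg's kind, in the IAO basis and the charges are IAO charges.

Keep your eye on the two pairs of atoms that must bond, C8 with C4 and O6 with C9. 26% of the way along the stretch of the path in which the bonds change, the electronic energy at B3LYP-D3(BJ)/def2-SVP in the gas phase lies 17.8 kcal/mol above the complex of the two partners; C8-C4 measures 2.33 Å (bond order 0.21), O6-C9 measures 2.28 Å (0.17).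

Where on the path does the transition state lie? The transition state is reached at 38% of the stretch of the path in which the bonds change. How high is it? The calculation gives a barrier that comes to 19.6 kcal/mol above the complex of the two partners, in electronic energy at B3LYP-D3(BJ)/def2-SVP in the gas phase. Right beside it stands a barrier that comes to 27.4 kcal/mol above the complex of the two partners, in electronic energy at ωB97M-V/def2-TZVP//B3LYP-D3(BJ)/def2-SVP in the gas phase.

How far have the two forming bonds come at that point? At the transition state the two forming bonds stand, on average, at 31% of their change in bond order; under 40% counts as early and over 60% as late, so it is early; the per cent of the stretch measures something else, the place on the way. Taking the path as a whole, along the path the bonds change in one stage.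

Now go on past the transition state and look at C8-C4 and O6-C9 once again. 99% of the way along the stretch of the path in which the bonds change, the electronic energy at B3LYP-D3(BJ)/def2-SVP in the gas phase lies 35.2 kcal/mol below the complex of the two partners; C8-C4 measures 1.58 Å (bond order 0.96), O6-C9 measures 1.41 Å (1.00). From the point at 99% of that stretch the energy has 17.3 kcal/mol yet to fall to the minimum at the product end of the path. The step comes out with a -52.5 kcal/mol reaction energy between the minima at the two ends of the path, in electronic energy at B3LYP-D3(BJ)/def2-SVP in the gas phase. The def2-SVP basis is too small for the bonds of oxidised sulfur. B3LYP-D3(BJ)/def2-SVP puts this step's reaction energy too low: on the same geometries ωB97M-V/def2-TZVP gives -45.6 kcal/mol.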